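The vinyl member: `C=C/[CH:3]=[N+:6](/C)[CH2-:5].C[C:1]#[C:2]C(F)(F)F>>C=C[C@@H:3]1[N:6](C)[CH2:5][C:2](C(F)(F)F)=[C:1]1C`

The methyl member: `C/[N+:6]([CH2-:5])=[CH:3]/C.C[C:1]#[C:2]C(F)(F)F>>C[N:6]1[CH2:5][C:2](C(F)(F)F)=[C:1](C)[C@@H:3]1C`

Taken from left to right as drawn, the one reaction is a 1,3-dipolar cycloaddition of an azomethine ylide to an alkyne and so is the other.

Same in both members: the alkyne on the left-hand side, with its triple bond C1-C2, a methyl group on C1 and a trifluoromethyl group on C2, and the core of the ylide, the chain C3, N6, C5. In that chain C3 is double-bonded to N6, which carries a formal plus charge and a methyl group, and C5 is a methylene end with a formal minus charge. The right-hand side of each member is one neutral molecule, a five-membered ring of N6, C5, C2, C1 and C3. Two bonds are new there: C3-C1 and C5-C2. C1-C2 drops to a double bond inside the ring. The carbon-nitrogen double bond at C3 is now a single bond, and the formal charges on N6 and C5 are gone. The one changed group is a vinyl group in the vinyl member and a methyl group in the methyl member. On the left-hand side it sits on C3, the double-bonded carbon of the ylide; on the right-hand side it sits on C3 again, now the ring carbon bonded to N6 and C1. On both sides, then, it stands directly on an atom whose bonds change.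

Neither the kind of energy nor the level changes: each number is an electronic reaction energy at B3LYP-D3(BJ)/def2-SVP; the same structures, those optimised in the gas phase, are used in both media; a difference of 1.0 kcal/mol or less is too close to call; above that, the lower reaction energy is the more negative or less positive one; one definition serves both members: right-hand side less left-hand side, taken between the separate, relaxed molecules of the two sides.

For the reaction energy in the gas phase the calculation returns -81.2 kcal/mol for the vinyl member and -87.6 kcal/mol for the methyl member; the methyl member's reaction energy is the lower of the two, by 6.4 kcal/mol.

In a conductor-like polarizable continuum model of acetonitrile the vinyl member shows a reaction energy of -77.1 kcal/mol, the methyl member one of -84.8 kcal/mol: a difference of 7.7 kcal/mol, and the methyl member lies lower.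

Run the methyl member's reaction forwards and the vinyl member's backwards, on paper: the energy of that exchange is the methyl member's reaction energy less the vinyl member's.

The vinyl member's reaction energy shifts by +4.1 kcal/mol between the gas phase and the conductor-like model of acetonitrile; the methyl member's shifts by +2.8 kcal/mol; the difference reads -6.4 kcal/mol in the gas phase and -7.7 kcal/mol in the conductor-like model of acetonitrile and so changes by 1.3 kcal/mol.

Within the class (545 counted pairs from 374 reactions), the median sizes are 4.2 kcal/mol for the shift of a reaction energy and 0.8 kcal/mol for the change of a difference; in eight pairs out of ten the change stays at 1.5 kcal/mol or less; 468 pairs can be ranked in the gas phase, and in the conductor-like model of acetonitrile the ranking is unchanged in 444, reversed in none and lost, as too close, in 24; that count includes this pair.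

Given a further pair from this class, take the difference as it stands in the gas phase and use that value in the conductor-like model of acetonitrile: eight pairs out of ten stay within 1.5 kcal/mol; of the 468 ranked pairs the ranking survives in 444; for a single reaction energy the median shift is 4.2 kcal/mol, two times the difference's 0.8 kcal/mol or more; the counts compare one setting with the other and give no verdict on the continuum model.

This pair: a change of 1.3 kcal/mol in the difference, within the 1.5 kcal/mol that covers eight pairs in ten; in the gas phase as in the conductor-like model of acetonitrile, the lower reaction energy belongs to the methyl member.

How often such an estimate holds was counted on some computed cases of the class; for further cases it may hold less often.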